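`C[C:7](C)=[O+:2][O-:1].CCCCC[SH:9]`

C7-S9, O1-H9 and S9-H9: which of these are made and which are broken in `C[C:7](C)=[O+:2][O-:1].CCCCC[SH:9]>>CCCCC[S:9][C:7](C)(C)[O:2][OH:1]`?

As drawn, from left to right, this step is an addition of the S-H bond of a single thiol molecule across a carbonyl oxide, computed in the gas phase.

The two new bonds on the product side are C7-S9, between the carbon of the carbonyl oxide and the sulfur of the thiol, and O1-H9, between the terminal oxygen and the hydrogen. The bond that is gone is S9-H9: H9 passes from S9 to O1. C7-O2 drops to a single bond.

What are the two molecules on the left? One is the carbonyl oxide `C[C:7](C)=[O+:2][O-:1]`. C7 carries two methyl groups and a double bond to O2; O2 bears a positive formal charge, and O1, bonded to O2 alone, bears a negative one. The other is the thiol `CCCCC[SH:9]`, in which a straight chain of five carbons ends at S9, the atom that carries H9.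

What stands on the right? It is a single molecule, `CCCCC[S:9][C:7](C)(C)[O:2][OH:1]`, with no formal charges. C7 has four single bonds, to two methyl groups, O2 and S9. S9 joins C7 to the five-carbon chain, and O2 and O1 make up a hydroperoxy group on C7.

A reaction energy is the difference between the separate, relaxed molecules of the two sides; the comparison is of electronic energies in the gas phase; both levels are run on one set of geometries, from B3LYP-D3(BJ)/def2-SVP. At B3LYP/def2-SVP this step's reaction energy is -33.1 kcal/mol; at B3LYP-D3(BJ)/def2-SVP it is -41.9 kcal/mol; that is a shift of -8.8 kcal/mol. For this class (92 counted steps), the shift has its median at -8.5 kcal/mol; -9.9 kcal/mol to -7.4 kcal/mol holds eight of ten; among those counted, this step lies inside that span. For a further step in this class, the estimate of the reaction energy at B3LYP-D3(BJ)/def2-SVP is the value at B3LYP/def2-SVP less 8.5 kcal/mol, give or take 1.4 kcal/mol, that span's farthest reach from its median; the margin tells how well the one level can stand in for the other in this class, not how accurate either is. Worked on this step, -33.1 kcal/mol less 8.5 kcal/mol makes -41.6 kcal/mol, against -41.9 kcal/mol at B3LYP-D3(BJ)/def2-SVP, a gap of 0.3 kcal/mol, inside the margin; taken over unchanged, the value at B3LYP/def2-SVP would lie 8.8 kcal/mol from the one at B3LYP-D3(BJ)/def2-SVP.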